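In the labelled reaction `C/[N:2]=[N+:7](\C)[N-:5]C(=O)C(F)(F)F.Cl[C:6]#[CH:1]>>C[N:2]1[N:7](C)[N:5](C(=O)C(F)(F)F)[CH:1]=[C:6]1Cl`, N2 and N7 of the left-hand molecule each carry a methyl group, and N5 carries a trifluoroacetyl group. N7 bears the formal positive charge and N5 the formal negative charge. On the alkyne, C6 carries the chlorine and C1 a hydrogen. Two bonds must form: N2-C6 and N5-C1. The C6-C1 triple bond becomes a double bond, N2-N7 drops to a single bond, and N2, N7, N5, C1 and C6 make up a five-membered ring. The step drawn here, read from left to right, is a 1,3-dipolar cycloaddition of an azimine to an alkyne.

From the structures one would expect a fairly reactive dipole. The forecaster reasoned that the central cationic nitrogen would keep the pi system polarized. The forecaster thought that a terminal alkyne with a small substituent would be a good dipolarophile. The forecaster assumed that the electron-withdrawing group on N5 would dampen the reactivity of the dipole a little. For the overall energy change, the forecaster reasoned that two new carbon-nitrogen bonds would form at the expense of one alkyne pi bond and the delocalized pi bonding of the dipole. The forecaster thought that the product ring would pay for three adjacent nitrogen lone pairs. The forecaster judged that turning the triple bond into a double bond should be strongly favorable, and it expected a clearly exothermic step.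

How high is the saddle point, and where does the step lead? Energies are given in electronic energy at ωB97M-V/def2-TZVP//B3LYP-D3(BJ)/def2-SVP in the gas phase, unless something else is named, and a barrier is counted from the separated molecules. The calculation gives a barrier in electronic energy above the separated molecules at ωB97M-V/def2-TZVP//B3LYP-D3(BJ)/def2-SVP in the gas phase that comes to 12.5 kcal/mol. On the height of this climb, the blind forecast of 18.0 kcal/mol for the barrier in electronic energy above the separated molecules at ωB97M-V/def2-TZVP//B3LYP-D3(BJ)/def2-SVP in the gas phase came out 5.5 kcal/mol too high.

Zero-point energy is the vibrational energy that a molecule keeps even in its lowest vibrational state. Including this term brings a barrier in electronic energy with zero-point energy above the separated molecules at ωB97M-V/def2-TZVP//B3LYP-D3(BJ)/def2-SVP in the gas phase that comes to 13.2 kcal/mol. Enthalpy is the next kind of energy, with a barrier in enthalpy above the separated molecules at ωB97M-V/def2-TZVP//B3LYP-D3(BJ)/def2-SVP in the gas phase that comes to 12.6 kcal/mol. Free energy comes next: going from electronic energy to free energy (harmonic, 1 atm) at B3LYP-D3(BJ)/def2-SVP in the gas phase raises the barrier, counted from the separated molecules, by 12.6 kcal/mol. The same saddle point stands at a barrier in free energy (harmonic, 1 atm) above the separated molecules at ωB97M-V/def2-TZVP//B3LYP-D3(BJ)/def2-SVP in the gas phase that comes to 25.1 kcal/mol. Treating the low modes after Grimme yields a barrier in free energy (low modes after Grimme, 1 atm) above the separated molecules at ωB97M-V/def2-TZVP//B3LYP-D3(BJ)/def2-SVP in the gas phase that comes to 25.3 kcal/mol. The last choice is the standard state, which brings a barrier in free energy (harmonic, 1 M) above the separated molecules at ωB97M-V/def2-TZVP//B3LYP-D3(BJ)/def2-SVP in the gas phase that comes to 23.2 kcal/mol. With the low modes after Grimme, this choice leads to a barrier in free energy (low modes after Grimme, 1 M) above the separated molecules at ωB97M-V/def2-TZVP//B3LYP-D3(BJ)/def2-SVP in the gas phase that comes to 23.4 kcal/mol.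

The path ends with a -55.4 kcal/mol reaction energy in electronic energy between the minima at the two ends of the path at ωB97M-V/def2-TZVP//B3LYP-D3(BJ)/def2-SVP in the gas phase. The same two minima also have a -55.6 kcal/mol reaction energy in electronic energy between the minima at the two ends of the path at B3LYP-D3(BJ)/def2-SVP in the gas phase. The two sides also have a -66.9 kcal/mol reaction energy in electronic energy between the separate, relaxed molecules of the two sides at ωB97M-V/def2-TZVP//B3LYP-D3(BJ)/def2-SVP in the gas phase. The blind forecast of -40.0 kcal/mol for the reaction energy in electronic energy between the separate, relaxed molecules of the two sides at ωB97M-V/def2-TZVP//B3LYP-D3(BJ)/def2-SVP in the gas phase came out 26.9 kcal/mol too high.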